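A: The drawing is this: `C(CCCC#CC#CC#CCCC/C=C\C#CCO)/C=C\[C:4]#[CH:6].c1c(OC)ccc([N:5]=[N+:8]=[N-:7])c1>>C(CO)#C/C=C\CCCC#CC#CC#CCCCC/C=C\[c:4]1[cH:6][n:7][n:8][n:5]1-c1ccc(OC)cc1`.

B: What can be read off it?

A: On the left, the substrate ends in an alkyne whose C4 bears the alkene and whose C6 bears a hydrogen. In the anisyl azide, N5 bears the anisyl ring, N8 is the middle nitrogen and N7 the terminal one. On the right, C4-N5 and C6-N7 are new bonds, and the product carries a triazole ring. The rest of the substrate, a triyne stretch and a far enyne with its alcohol, is drawn the same on both sides.

A: This is a cycloaddition of an azide to a terminal alkyne that gives the 1,5-triazole.

B: What might one reason from the drawing?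

A: The forecaster saw the drawings, the bonds that change, the method and what was asked, but no number. The forecaster reasoned that the cost would come mainly from bending the azide and the alkyne out of their linear shapes. It thought early orbital interaction would repay that cost only in part.

B: And the substituents?

A: The forecaster argued that the alkene on C4 should help a little. It judged that the methoxy group would matter little. The forecaster expected the aryl and alkenyl groups to end up adjacent and to raise the cost a bit.

B: What about the two new bonds at the saddle point?

A: The forecaster pictured the terminal carbon C6 and the end nitrogen N7 approaching each other closely. It expected C6-N7 to run ahead. The forecaster reasoned that C4-N5 should lag because it would join the two substituted centres. It thought the alkene on C4 would favour this as well.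

B: Now the calculation.

A: Both geometries and energies stem from OrbMol v2, a neural network potential. The potential imitates ωB97M-V/def2-TZVPD. A small network taught on related steps at the potential's target DFT level corrected both geometries and energies. Gas-phase electronic energy is meant, counted from the two partners' complex.

B: How high is the climb?

A: The calculation arrives at a barrier that comes to 25.7 kcal/mol. The blind guess of 22.0 kcal/mol for the barrier turned out 3.7 kcal/mol too low. Only one starting conformer and arrangement of the partners was followed.

B: And the step as a whole?

A: The step carries an energy change of -62.2 kcal/mol between the two end minima.

B: Then the bonds themselves.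

A: GFN2-xTB gave the Wiberg bond orders and the charges.

B: What does the saddle point hold for the two new bonds?

A: It has a bond order of 0.32 for C6-N7 at the saddle and a bond order of 0.19 for C4-N5.

B: And the bonds of the two reactants?

A: The alkyne side shows a bond order of 2.51 for C6-C4 in the transition structure. The azide side shows a bond order of 1.44 for N5-N8 and a bond order of 2.04 for N8-N7.

B: What are the distances in the new ring?

A: Closed, the two new bonds show a C6-N7 distance of 1.36 Å at the path's product end and a C4-N5 distance of 1.36 Å at the path's end.

B: And at the saddle point itself?

A: For the terminal carbon, the optimised structure has a C6-N7 distance of 2.06 Å in the transition state. The forecast of 2.05 Å for C6-N7 turned out 0.01 Å too short. For the other new bond, the same structure has C4-N5 measuring 2.24 Å in the transition structure. The guess of 2.27 Å for C4-N5 proved 0.03 Å too long.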